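The reactant end of the path holds two molecules, the diazo compound `CC(=O)[CH:1]=[N+:2]=[N-:6]` and the alkyne `C[C:5]#[C:3]c1ccco1`. The reaction as drawn is `CC(=O)[CH:1]=[N+:2]=[N-:6].C[C:5]#[C:3]c1ccco1>>CC(=O)[C@H:1]1[N:2]=[N:6][C:3](c2ccco2)=[C:5]1C`. The step drawn here, read from left to right, is a 1,3-dipolar cycloaddition of a diazo compound to an alkyne.

In the diazo compound a chain of three atoms runs from C1 through N2 to N6. C1 carries one hydrogen and a carbonyl group with a methyl group on it, N2 bears a formal positive charge and N6 a formal negative charge. In the alkyne, C5 and C3 are joined by a triple bond; C5 carries a methyl group and C3 a furan ring. Two bonds form as drawn: C1-C5 joins the carbon end of the chain to the alkyne carbon with the methyl group, and N6-C3 joins the nitrogen end of the chain to the alkyne carbon with the furan ring. The two ends of the chain meet the two ends of the triple bond, so a new ring closes through C1, N2, N6, C3 and C5. In the product `CC(=O)[C@H:1]1[N:2]=[N:6][C:3](c2ccco2)=[C:5]1C`, C1-N2 drops to a single bond and C5-C3 drops to a double bond. N2 and N6 stand joined by a double bond in the ring, and neither carries a formal charge there. C1 keeps its hydrogen and its carbonyl group, C3 its furan ring and C5 its methyl group.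

Following the path calls for a common energy scale. Unless something else is named, barriers are counted from the complex of the two partners and given in electronic energy, in the gas phase, at B3LYP-D3(BJ)/def2-SVP. By bond order is meant the Wiberg bond order in the IAO basis. The path has a single stage.

The atoms to look at are C1 with C5, and N6 with C3. In the calculation, at 1% of the stretch of the path in which the bonds change, the electronic energy at B3LYP-D3(BJ)/def2-SVP in the gas phase is 17.1 kcal/mol above the complex of the two partners, with C1-C5 at 2.64 Å (bond order 0.06), N6-C3 at 2.59 Å (0.05).

Where does the transition state lie? The transition state comes at 34% of the stretch of the path in which the bonds change. How far have the two forming bonds come there? The two forming bonds have made 28% of their change in bond order at the transition state, on average: by that measure (under 40% early, over 60% late) it is early; where it lies on the way, in per cent of the stretch, is another measure. How high is the climb to this saddle point? The saddle point carries a barrier of 25.7 kcal/mol above the complex of the two partners, in electronic energy at B3LYP-D3(BJ)/def2-SVP in the gas phase, with a barrier of 26.7 kcal/mol above the complex of the two partners, in electronic energy at ωB97M-V/def2-TZVP//B3LYP-D3(BJ)/def2-SVP in the gas phase beside it.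

The next place to look is again the pair C1-C5 and N6-C3. On the computed path, at 76% of the stretch of the path in which the bonds change, the electronic energy at B3LYP-D3(BJ)/def2-SVP in the gas phase is 2.5 kcal/mol below the complex of the two partners, with C1-C5 at 1.69 Å (bond order 0.87), N6-C3 at 1.85 Å (0.78). At 76% of that stretch the path is not yet at its end: the energy there lies 32.5 kcal/mol above the minimum at the product end of the path. The whole step comes with a -35.0 kcal/mol reaction energy between the minima at the two ends of the path, in electronic energy at B3LYP-D3(BJ)/def2-SVP in the gas phase.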